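In the step `c1ccc(-[c:7]2nc[cH:4][n:1][n:8]2)cc1.FC(F)C[C:9]#[CH:6]>>FC(F)C[c:9]1[c:7](-c2ccccc2)nc[cH:4][cH:6]1.[N:1]#[N:8]`, a phenyl group sits on C7 of the triazine `c1ccc(-[c:7]2nc[cH:4][n:1][n:8]2)cc1` and one hydrogen sits on C4, while the alkyne `[CH:6]#[C:9]CC(F)F` has one hydrogen on its terminal carbon C6 and a methylene group on its internal carbon C9, and that methylene group carries a difluoromethyl end. The step drawn here, read from left to right, is a Diels-Alder reaction of a triazine or pyridazine with an alkyne in which dinitrogen leaves in the same kinetic step. From the saddle point the path followed at this level leads down to the aromatic ring and dinitrogen and passes the bicyclic adduct's geometry without stopping at a minimum. C7 and C4 stand opposite each other in the six-membered ring of the triazine, joined on one side through N8 and N1 and on the other through a further ring nitrogen and a further ring carbon. C7-C9 forms and C4-C6 forms, which ties the two ends of the alkyne to these two ring carbons. C7-N8 breaks and N1-C4 breaks, and N1 and N8 leave the ring bonded to each other as dinitrogen, `N#N`. The new six-membered ring of `FC(F)C[c:9]1[cH:6][cH:4]cn[c:7]1-c1ccccc1` is a pyridine in which the two alkyne carbons, C9 and C6, are new members. C7 now bears the phenyl group and is bonded to C9, which bears the methylene group, and C6 and C4 are bonded to each other and bear one hydrogen each. Barriers from the separated molecules, in electronic energy, in the gas phase, on geometries optimised at B3LYP-D3(BJ)/def2-SVP. 29.4 kcal/mol at B3LYP/def2-SVP, 18.8 kcal/mol at B3LYP-D3(BJ)/def2-SVP: this step's barrier moves by -10.6 kcal/mol between the two. In its class 296 steps are computed alike, median move -10.0 kcal/mol; eight of ten moves range from -11.9 kcal/mol to -8.5 kcal/mol: this step lies inside that span. Take what B3LYP/def2-SVP gives for the barrier of a next step computed alike, add the class's median, and the result estimates the B3LYP-D3(BJ)/def2-SVP barrier within an allowance of 1.9 kcal/mol: among the steps counted the allowance covered eight of ten or more. If nothing is added, this step's barrier at B3LYP/def2-SVP is 10.6 kcal/mol off the one at B3LYP-D3(BJ)/def2-SVP; the sum with the median, 19.4 kcal/mol, is 0.6 kcal/mol off, within the allowance. None of the 296 steps counted is this step.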